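`[H]/N=[CH:2]\[O:3]/[CH:5]=[CH:8]/C`

C2-C8 has to be made and C2-O3 broken in `[H]/N=[CH:2]\[O:3]/[CH:5]=[CH:8]/C>>[H]/N=[CH:2]\[CH:8](C)[CH:5]=[O:3]`: how far apart do two kinds of calculation place the barrier of this step, and what is to be allowed for on a next step of its class?

The bonds that change in this step: a carbon-carbon bond forms, a carbon-oxygen bond breaks, a carbon-oxygen single bond becomes a double bond and a carbon-carbon double bond becomes a single bond; the members of its class, steps that start from one molecule, drawn from a public data set and recomputed here, share this pattern. In the steps of one class the same bonds change and the same ones share an atom; the members have at most 10 non-hydrogen atoms.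

The reactant is an open chain that runs from an imine nitrogen through C2, O3, C5 and C8 to a methyl group. The nitrogen carries one hydrogen and is double-bonded to C2. C2 bears one hydrogen and is singly bonded to O3, which links it to C5. C5 bears one hydrogen and is double-bonded to C8, and C8 bears one hydrogen and the methyl group. In this one step C2-O3 breaks and C2-C8 forms, while C5-O3 rises to a double bond and C5-C8 drops to a single bond. At the saddle point the reacting atoms C2, O3, C5 and C8 form a ring of four atoms. The product has a new aldehyde group, with C5 bearing one hydrogen and a double bond to O3. C8 now bears C2, C5, the methyl group and one hydrogen.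

The geometries come from B3LYP-D3(BJ)/def2-SVP; the barriers, electronic energies in the gas phase, count from the minimum at the reactant end of the path. This step's barrier is 67.4 kcal/mol at M06-2X/def2-TZVP and 64.5 kcal/mol at ωB97M-V/def2-TZVP: it moves by -2.9 kcal/mol. The 82 steps of its class computed alike show -3.0 kcal/mol in the median for that change, eight of ten between -3.8 kcal/mol and -1.1 kcal/mol: this step lies inside that span. What carries over to a next step computed alike is the barrier at M06-2X/def2-TZVP plus the class's median, with an allowance of 1.9 kcal/mol, as an estimate of the barrier at ωB97M-V/def2-TZVP: of the steps counted, eight of ten or more bear that out. This step itself: 67.4 kcal/mol at M06-2X/def2-TZVP against 64.5 kcal/mol at ωB97M-V/def2-TZVP, 2.9 kcal/mol apart; with the median added 64.4 kcal/mol, 0.1 kcal/mol apart: within the allowance. This step belongs to the 82 steps counted.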